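`C[N+:7](=[CH2:8])[N-:3]C(=O)C(F)(F)F.N#CC[C:4]#[CH:5]>>C[N:7]1[CH2:8][C:4](CC#N)=[CH:5][N:3]1C(=O)C(F)(F)F`

`C[N+:7](=[CH2:8])[N-:3]C(=O)C(F)(F)F.Clc1ccc([C:4]#[CH:5])cc1>>C[N:7]1[CH2:8][C:4](c2ccc(Cl)cc2)=[CH:5][N:3]1C(=O)C(F)(F)F`

Read from left to right, both reactions drawn here are of one class: each is a 1,3-dipolar cycloaddition of an azomethine imine to an alkyne.

The azomethine imine is the same molecule in the cyanomethyl member and the 4-chlorophenyl member. Its central atom, N7, carries a positive formal charge, a methyl group and a double bond to the methylene carbon C8. N7 is also bonded to N3, which carries a negative formal charge and a trifluoroacetyl group, a carbonyl bearing a trifluoromethyl group. The partner in each member is a terminal alkyne, with C5 as the carbon that bears hydrogen and C4 as the carbon that bears the substituent. Two bonds form in both reactions: C8-C4 and N3-C5. No bond breaks. C8-N7 drops to a single bond, and C4-C5 drops to a double bond. The one group that is changed stands on C4, an atom of the new bond C8-C4. In the cyanomethyl member this group is a methylene carbon bearing a cyano group; in the 4-chlorophenyl member it is a benzene ring bearing chlorine at the position opposite its bond to C4. Each product is a neutral five-membered ring with two adjacent nitrogen atoms and one carbon-carbon double bond. The ring runs N3, N7, C8, C4, C5; N7 keeps its methyl group and N3 its trifluoroacetyl group.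

Either member's barrier starts from the separated molecules; which barrier is the lower is said only for gaps over 1.0 kcal/mol; both levels use one set of geometries, optimised at B3LYP-D3(BJ)/def2-SVP; the barriers are given in electronic energy, in the gas phase.

At B3LYP/def2-SVP the calculation gives 13.6 kcal/mol for the cyanomethyl member and 16.0 kcal/mol for the 4-chlorophenyl member: the cyanomethyl member has the lower barrier, by 2.4 kcal/mol.

For the cyanomethyl member the barrier at B3LYP-D3(BJ)/def2-SVP is 5.4 kcal/mol, for the 4-chlorophenyl member it is 7.7 kcal/mol; the gap is 2.3 kcal/mol, and the lower barrier is the cyanomethyl member's.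

Between B3LYP/def2-SVP and B3LYP-D3(BJ)/def2-SVP the two barriers move by -8.2 kcal/mol (the cyanomethyl member) and -8.3 kcal/mol (the 4-chlorophenyl member); taken as the 4-chlorophenyl member's barrier less the cyanomethyl member's, the gap is +2.4 kcal/mol at B3LYP/def2-SVP and +2.3 kcal/mol at B3LYP-D3(BJ)/def2-SVP, a move of 0.1 kcal/mol.

With 147 pairs of 168 reactions of this class counted, a gap moves by 0.5 kcal/mol in the median where a barrier moves by 8.2 kcal/mol (sizes alone), and by 0.9 kcal/mol or less in eight pairs of ten; of the 104 pairs with a called gap at B3LYP/def2-SVP the order is the same at B3LYP-D3(BJ)/def2-SVP for 94, the other way round for none and too close to call for 10; this pair is among those counted.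

Turning to a further pair of the class, take the gap at B3LYP/def2-SVP as the estimate of the gap at B3LYP-D3(BJ)/def2-SVP, usually to within 0.9 kcal/mol; against a gap's 0.5 kcal/mol, a barrier's own median move is 8.2 kcal/mol: twice as much or more; these numbers leave aside how near either level comes to the truth.

This pair's own move of the gap, 0.1 kcal/mol, lies within the 0.9 kcal/mol that covers eight cases of ten; and the order stands: the lower barrier is the cyanomethyl member's at B3LYP/def2-SVP and at B3LYP-D3(BJ)/def2-SVP.

How often such an estimate holds was counted on some computed cases of the class; for further cases it may hold less often.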